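`C[C:6]#[CH:8].COC(OC)[S:3][OH:1]>>COC(OC)[S@@:3]([C:6](C)=[CH2:8])=[O:1]`

`C[C:6]#[CH:8].C1CCC([S:3][OH:1])C1>>C[C:6](=[CH2:8])[S@:3](C1CCCC1)=[O:1]`

The two reactions drawn here belong to one class: read from left to right, each is a syn addition of a sulfenic acid to an alkyne over five centres, giving the vinyl sulfoxide.

Same in both reactions: the alkyne carries a methyl group on C6 and a terminal hydrogen on C8, and the partner is a sulfenic acid in which S3 bears O1 and O1 bears H1. In each, H1 passes from O1 to C8 and S3 attaches to C6: the C8-H1 and C6-S3 bonds form, and the O1-H1 bond breaks. C8-C6 is drawn triple in the alkyne and double in the product. O1 stays on S3 and becomes the sulfoxide oxygen, with S3-O1 drawn single in the acid and double in the product. The one group that is changed is the substituent on S3. In the dimethoxymethyl member it is a carbon bearing two methoxy groups and a hydrogen; in the cyclopentyl member it is a five-membered carbon ring joined through one ring carbon. Either way the group stands directly on S3, an atom that gains a bond, and its own atoms gain and lose none. The products are vinyl sulfoxides: S3 bears O1, the varied group and C6, while C6 bears the methyl group and is double-bonded to C8, now a methylene end holding the former H1 and its original hydrogen.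

Both members' barriers are counted from the separated molecules; a gap is called only where it is larger than 1.0 kcal/mol; the numbers compared are electronic energies at B3LYP-D3(BJ)/def2-SVP; the geometries come from the gas phase for both media. The barriers in the gas phase are 8.0 kcal/mol for the dimethoxymethyl member and 7.5 kcal/mol for the cyclopentyl member: the two lie 0.5 kcal/mol apart, too close to call. In a conductor-like polarizable continuum model of acetonitrile, the dimethoxymethyl member has a barrier of 11.5 kcal/mol and the cyclopentyl member one of 10.2 kcal/mol; the gap is 1.3 kcal/mol, and the lower barrier is the cyclopentyl member's. Set against the gas phase, the conductor-like model of acetonitrile moves the dimethoxymethyl member's barrier by +3.5 kcal/mol and the cyclopentyl member's by +2.7 kcal/mol; the gap between the two, counted as the cyclopentyl member's barrier less the dimethoxymethyl member's, changes from -0.5 kcal/mol to -1.3 kcal/mol, by 0.8 kcal/mol. Among 212 counted pairs that 169 reactions of the class form, a barrier's move has a median size of 2.8 kcal/mol, a gap's move one of 0.3 kcal/mol, and eight of ten gaps move by no more than 0.8 kcal/mol; the order that is called in the gas phase, in 99 pairs, stands in the conductor-like model of acetonitrile in 84, is turned round in none and is too close to call in 15; this pair is one of those counted. With a further pair of the class in view, the gap in the gas phase stands for the gap in the conductor-like model of acetonitrile, give or take 0.8 kcal/mol in eight cases of ten; a single barrier is another matter: its median move, 2.8 kcal/mol, is at least twice the gap's, 0.3 kcal/mol; what is counted is how the change of medium carries through a pair, not the error of the continuum model. This pair's own move of the gap, 0.8 kcal/mol, lies within the 0.8 kcal/mol of eight in ten; in the gas phase the two are too close to call; in the conductor-like model of acetonitrile the cyclopentyl member has the lower barrier.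

How often such an estimate holds was counted on some computed cases of the class; for further cases it may hold less often.

With the geometries unchanged, a better level, ωB97M-V/def2-TZVP, gives gas-phase barriers of 15.6 kcal/mol for the dimethoxymethyl member and 13.7 kcal/mol for the cyclopentyl member. By those values the cyclopentyl member has the lower barrier.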